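Seeing `Cl[C:4](=[CH2:9])[CH:6]=[O:8].C[C:3](c1ccccc1)=[CH2:2]>>C[C@@:3]1(c2ccccc2)[CH2:9][C:4](Cl)=[CH:6][O:8][CH2:2]1`, the forecaster thought the pairing of the atoms would be awkward. As drawn, from left to right, this step is a hetero-Diels-Alder reaction of a heterodiene with an alkene. Partner A is `[CH2:9]=[C:4](Cl)[CH:6]=[O:8]`, which bears C4, C6, O8 and C9, and partner B is `[CH2:2]=[C:3](C)c1ccccc1`, which bears C2 and C3.

Reading the drawing: C4 carries the chlorine, C6 is the carbonyl carbon with O8 on it, and C9 is a methylene end. In partner B, C3 carries methyl and phenyl, and C2 is the other methylene end. Two bonds form, C9-C3 and O8-C2, and they close a six-membered ring. C4-C6 rises to a double bond, while C9-C4, C6-O8 and C3-C2 each drop to a single bond.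

The forecaster reasoned that chlorine and the carbonyl group left partner A electron-poor and that phenyl and methyl left partner B electron-rich. It expected charge to flow from partner B into partner A. To the forecaster, C2 was the more nucleophilic end of the alkene and C9 the most electrophilic site of partner A. Polarity alone would therefore join C2 to C9. The drawn step joins C2 to O8 and sends C3 to C9. The forecaster judged that this mismatch would weaken the charge transfer. It also expected trouble at C3, a tertiary carbon about to become quaternary. Both points should push the barrier clearly above that of a well-matched case.

The forecaster thought O8-C2 should be the more advanced bond, since C2 was a small methylene. It expected C9-C3 to trail, since that bond had to reach the substituted carbon. With partly formed bonds and a barrier of that kind, the transition state should sit in the middle of the path.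

Now the calculation. The path has a single stage, and its saddle point has a single imaginary frequency of 511i cm-1. Energies are given in electronic energy at ωB97M-V/def2-TZVP//B3LYP-D3(BJ)/def2-SVP in the gas phase and a barrier is counted from the complex of the two partners, unless something else is named. For the climb itself, the barrier in electronic energy above the complex of the two partners in the gas phase, always with the saddle point and the minima on both sides as optimised at B3LYP-D3(BJ)/def2-SVP, comes to 28.9 kcal/mol at B3LYP-D3(BJ)/def2-SVP, 30.3 kcal/mol at B3LYP-D3(BJ)/def2-TZVP, 32.3 kcal/mol at M06-2X/6-311+G(d,p), 32.5 kcal/mol at M06-2X/def2-TZVP and 32.8 kcal/mol at ωB97M-V/def2-TZVP. The blind forecast of 27.0 kcal/mol for the barrier in electronic energy above the complex of the two partners at ωB97M-V/def2-TZVP//B3LYP-D3(BJ)/def2-SVP in the gas phase proved 5.8 kcal/mol too low.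

The step as a whole comes out at a reaction energy of -22.7 kcal/mol at ωB97M-V/def2-TZVP//B3LYP-D3(BJ)/def2-SVP in the gas phase, in electronic energy, between the minima at the two ends of the path. On the cost of reshaping the two molecules, the electronic distortion energy of partner A at B3LYP-D3(BJ)/def2-SVP in the gas phase, 18.3 kcal/mol, is larger than that of partner B, 14.4 kcal/mol. Against that stands an electronic interaction energy of -13.2 kcal/mol between the two distorted partners at the transition state at B3LYP-D3(BJ)/def2-SVP in the gas phase. On the frontier orbitals, the gap from the HOMO of partner B to the LUMO of partner A at B3LYP-D3(BJ)/def2-SVP, 3.9 eV, is smaller than the gap from the HOMO of partner A to the LUMO of partner B at B3LYP-D3(BJ)/def2-SVP, 6.7 eV.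

Next, the geometry. The optimised structure has a C9-C3 distance of 2.11 Å at the transition state. The forecast of 2.25 Å for C9-C3 proved 0.14 Å too long, which counts as a hit. On the oxygen side, the structure has an O8-C2 distance of 2.01 Å. The forecast of 2.10 Å for O8-C2 proved 0.09 Å too long, which counts as a hit.

Last comes the electronic side of the saddle point. The bond orders are of Wiberg's kind, in the IAO basis and the charges are IAO charges, at B3LYP-D3(BJ)/def2-SVP. Charge moves between the molecules: partner B has given up 0.17 e of charge at the transition state, and partner A has taken up 0.17 e of charge at the transition state. The new carbon-carbon contact carries a bond order of 0.43 for C9-C3 at the transition state, and the new carbon-oxygen contact carries a bond order of 0.39 for O8-C2. The two forming bonds have made 43% of their change in bond order on average. The same structure has a synchronicity of 0.96 at the transition state. The blind forecast that the transition state would be central holds: the transition state is central.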